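`C[Si](C)(C)O[C:1]1=[CH:2][CH2:4][O:8][S@@:3](=O)[CH2:9]1>>C[Si](C)(C)O[C:1]([CH:2]=[CH2:4])=[CH2:9].O=[S:3]=[O:8]`

`O=[S@@:3]1[CH2:9][CH:1]=[CH:2][CH2:4][O:8]1>>O=[S:3]=[O:8].[CH2:9]=[CH:1][CH:2]=[CH2:4]`

Each of the two reactions drawn here, read from left to right, is a retro-hetero-Diels-Alder loss of sulfur dioxide from a sultine to a diene.

The single change between the two structures stands on C1: the trimethylsiloxy member carries there a trimethylsiloxy group, bound through its oxygen, and the hydrogen member carries a hydrogen. Each reactant is a ring of six atoms, running C1, C2, C4, O8, S3, C9 and back to C1, with a double bond between C1 and C2 and a second oxygen doubly bound to S3 outside the ring. In both members C9-S3 breaks and C4-O8 breaks, and the ring opens at these two places. No new bond joins atoms that were apart. C9-C1 rises to a double bond, C2-C4 rises to a double bond, C1-C2 drops to a single bond, and O8-S3 rises to a double bond. The changed group sits on C1, which is at neither end of a breaking bond; it stands next to C9, which is. The products are sulfur dioxide, made of S3 with O8 and the oxygen it already carried, and a diene with the chain C9, C1, C2, C4. The diene from the hydrogen member is butadiene; the diene from the trimethylsiloxy member keeps its group on C1, an inner carbon of that chain.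

Each structure is the one optimised in the gas phase, and the solvent model is laid on it by a single point; a gap is called only where it is larger than 1.0 kcal/mol; both members' barriers are counted from the reactant at its lowest located minimum; every barrier below is an electronic energy at B3LYP-D3(BJ)/def2-SVP.

In the gas phase one finds a barrier of 14.4 kcal/mol for the trimethylsiloxy member and of 21.5 kcal/mol for the hydrogen member; between the two lies a gap of 7.1 kcal/mol, the trimethylsiloxy member being the lower.

For the trimethylsiloxy member the barrier in a conductor-like polarizable continuum model of toluene is 14.3 kcal/mol, for the hydrogen member it is 21.4 kcal/mol, a gap of 7.1 kcal/mol with the trimethylsiloxy member as the lower.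

From the gas phase to the conductor-like model of toluene the trimethylsiloxy member's barrier moves by -0.1 kcal/mol and the hydrogen member's by -0.1 kcal/mol; the gap, the hydrogen member's barrier less the trimethylsiloxy member's, stays at +7.1 kcal/mol: no move, to the tenth.

With 240 pairs of 221 reactions of this class counted, a single barrier moves by a median of 0.3 kcal/mol, the gap of a pair by a median of 0.2 kcal/mol, signs left aside; eight of ten gaps keep within 0.4 kcal/mol; the order that is called in the gas phase, in 117 pairs, stands in the conductor-like model of toluene in 112, is turned round in none and is too close to call in 5; the count holds this pair too.

Where a further pair of the class comes in, the gap in the gas phase carries over to the conductor-like model of toluene as it is, within 0.4 kcal/mol in eight cases of ten; against a gap's 0.2 kcal/mol, a barrier's own median move is 0.3 kcal/mol: more, but not twice as much; how true the continuum model is lies outside these numbers.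

This pair's own move of the gap, 0.0 kcal/mol, lies within the 0.4 kcal/mol of eight in ten; the order of the two holds, with the trimethylsiloxy member the lower in the gas phase as in the conductor-like model of toluene.

How often such an estimate holds was counted on some computed cases of the class; for further cases it may hold less often.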